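`CCO[C:4](=[CH2:1])[N-:3][N+:9]#[C:5]c1ccccc1>>CCO[C:4]1=[N:3][N:9]=[C:5](c2ccccc2)[CH2:1]1`

`FC(F)[C:4](=[CH2:1])[N-:3][N+:9]#[C:5]c1ccccc1>>FC(F)[C:4]1=[N:3][N:9]=[C:5](c2ccccc2)[CH2:1]1`

As drawn, from left to right, either reaction is a 1,5-electrocyclisation of an N-vinyl nitrile imine.

One swap separates the two drawings: the ethoxy member has an ethoxy group on C4, and the difluoromethyl member has a difluoromethyl group there. Everything else is shared. Each reactant is an open chain, so walk along it: a phenyl ring on C5, a triple bond from C5 to N9, a single bond from N9 to N3, a single bond from N3 to C4, and a double bond from C4 to the terminal methylene carbon C1. Formal charges as drawn: plus on N9, minus on N3. The one new bond is C5-C1, joining the two ends of the chain. The drawing marks no bond as breaking; the rest is reshuffling of bond orders. C5-N9 drops to a double bond, N3-C4 rises to a double bond, and C4-C1 drops to a single bond. Note the position of the swapped group: C4 gets no new neighbour, but it is directly bonded to C1, one end of the new bond. Each product is a neutral five-membered ring with two adjacent nitrogens, two carbon-nitrogen double bonds and a ring methylene group. The phenyl ring and the swapped group stay on the ring as substituents.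

Electronic energy and the gas phase hold for every barrier here; no structure is optimised anew for either level: the geometries are those of B3LYP-D3(BJ)/def2-SVP; for either member a barrier is the height above the reactant at its lowest located minimum; which barrier is the lower is said only for gaps over 1.0 kcal/mol.

At M06-2X/def2-TZVP one finds a barrier of 15.8 kcal/mol for the ethoxy member and of 18.9 kcal/mol for the difluoromethyl member: the two lie 3.1 kcal/mol apart, and the ethoxy member has the lower barrier.

For the ethoxy member the barrier at ωB97M-V/def2-TZVP is 11.1 kcal/mol, for the difluoromethyl member it is 13.9 kcal/mol; between the two lies a gap of 2.8 kcal/mol, the ethoxy member being the lower.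

Set against M06-2X/def2-TZVP, ωB97M-V/def2-TZVP moves the ethoxy member's barrier by -4.7 kcal/mol and the difluoromethyl member's by -5.0 kcal/mol; with its sign, as the difluoromethyl member's barrier less the ethoxy member's, the gap reads +3.1 kcal/mol and then +2.8 kcal/mol: a move of 0.3 kcal/mol.

Across 86 counted pairs of 59 reactions in this class, the median size of a barrier's move is 4.9 kcal/mol, that of a gap's move 0.1 kcal/mol; 0.3 kcal/mol or less holds for eight of ten gaps; among the 25 pairs with a called gap at M06-2X/def2-TZVP the order is the same at ωB97M-V/def2-TZVP for 18, the other way round for none and too close to call for 7; this pair is one of those counted.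

When a further pair of the class is taken up, what the gap is at M06-2X/def2-TZVP serves as the estimate at ωB97M-V/def2-TZVP, and 0.3 kcal/mol is what eight of ten keep within; a single barrier is another matter: its median move, 4.9 kcal/mol, is at least twice the gap's, 0.1 kcal/mol; the 0.3 kcal/mol comes from the spread of the gaps' moves and holds nothing of the error of either level.

This pair's own move of the gap, 0.3 kcal/mol, lies within the 0.3 kcal/mol of eight in ten; the pair's order holds: the ethoxy member has the lower barrier at M06-2X/def2-TZVP and at ωB97M-V/def2-TZVP.

How often such an estimate holds was counted on some computed cases of the class; for further cases it may hold less often.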